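`C[C:4](/[CH:1]=[CH:7]/O)=[CH:5]\N`

A hydroxyl group sits on C7, an amino group on C5 and a methyl group on C4 in the reaction `C[C:4](/[CH:1]=[CH:7]/O)=[CH:5]\N>>C[C:4]1=[CH:1][C@@H:7](O)[C@@H:5]1N`. A carbon-carbon bond forms, a carbon-carbon single bond becomes a double bond and two carbon-carbon double bonds become single bonds: this pattern the step shares with the other members of its class, steps that start from one molecule, all from a public data set, all recomputed alike. Of a structure only the changing bonds, and which of them have an atom in common, decide on membership; 10 non-hydrogen atoms is the largest member's size. The reactant is an open-chain diene with four carbons in a row: C5, C4, C1 and C7. Its two double bonds are C4-C5 and C7-C1, and the single bond C4-C1 joins them. The hydroxyl oxygen is bonded directly to C7, at one end of the diene, and the amino nitrogen is bonded directly to C5, at the other end. Each end carbon also bears a hydrogen. Of the two inner carbons, C4 bears the methyl group and C1 bears a hydrogen. The two end carbons link up as the new bond C7-C5 forms. C4-C5 drops to a single bond, C7-C1 drops to a single bond, and C4-C1 rises to a double bond. What is new in the product is a ring of four carbons. Its double bond carries the methyl group on C4, while C7 now bears the hydroxyl group and a hydrogen, and C5 the amino group and a hydrogen, both drawn as stereocentres. The geometries come from B3LYP-D3(BJ)/def2-SVP; the barriers, electronic energies in the gas phase, count from the minimum at the reactant end of the path. 33.9 kcal/mol at B3LYP/def2-SVP, 33.7 kcal/mol at B3LYP-D3(BJ)/def2-SVP: this step's barrier moves by -0.2 kcal/mol between the two. Over 388 steps of the class, computed alike, that change has a median of -0.5 kcal/mol; its middle eight tenths run from -1.2 kcal/mol to +0.1 kcal/mol: this step lies inside that span. In the median the class hardly moves, by -0.5 kcal/mol: what matters is the allowance; take the barrier at B3LYP/def2-SVP of a next step computed alike and add the median of its class; the barrier at B3LYP-D3(BJ)/def2-SVP should lie within 0.7 kcal/mol of that: of the steps counted, eight of ten or more bear that out. Taken as it is, this step's barrier at B3LYP/def2-SVP misses the one at B3LYP-D3(BJ)/def2-SVP by 0.2 kcal/mol; with the median added the sum reads 33.4 kcal/mol and misses by 0.3 kcal/mol: within the allowance; here the barrier at B3LYP/def2-SVP taken as it is lies nearer than the sum. This step is itself among the 388 steps counted.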